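`CC[C:3](COC/[CH:7]=[CH:4]/[CH:6]=[CH2:9])=[CH2:8]`

Read as drawn, the alkene carbon C3 carries an ethyl group and a methylene that begins the tether, and its partner C8 is a bare terminal methylene. The tether runs through a methylene, an oxygen and a second methylene to C7, which opens the diene C7, C4, C6, C9. C4 and C6 bear only hydrogen, and C9 is a terminal methylene. The step as drawn is `CC[C:3](COC/[CH:7]=[CH:4]/[CH:6]=[CH2:9])=[CH2:8]>>CC[C@:3]12COC[C@H:7]1[CH:4]=[CH:6][CH2:9][CH2:8]2`.

As drawn, from left to right, this step is an intramolecular Diels-Alder reaction.

Two bonds form, C9-C8 and C7-C3. C6-C4 rises to a double bond, while C9-C6, C4-C7 and C8-C3 each drop to a single bond. The product holds a six-membered carbocycle fused to a five-membered ring that contains the oxygen. The transition state discussed here has a cis ring fusion.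

The forecaster reasoned that neither partner had an activating group. It expected some cost from C3 becoming a quaternary center. The forecaster thought the short tether would hold the reacting ends close, and it argued that the tether would also bend the approach slightly away from ideal. The forecaster concluded that the barrier would be somewhat above that of a simple intermolecular counterpart. For the energy of the whole step, the forecaster reasoned that trading two pi bonds for two sigma bonds would carry the reaction strongly downhill. It expected a small offset from building a fused bicyclic with a quaternary carbon and from losing the conjugation of the diene.

Each barrier below belongs to one and the same saddle point, and the kind of energy is what differs from one value to the next. What follows is electronic energy at ωB97M-V/def2-TZVP on geometries from B3LYP-D3(BJ)/def2-SVP in the gas phase, with each barrier counted from the reactant at its lowest located minimum, wherever nothing else is named. The calculation finds a 26.9 kcal/mol barrier in electronic energy above the reactant at its lowest located minimum at ωB97M-V/def2-TZVP//B3LYP-D3(BJ)/def2-SVP in the gas phase. The blind forecast of 26.0 kcal/mol for the barrier in electronic energy above the reactant at its lowest located minimum at ωB97M-V/def2-TZVP//B3LYP-D3(BJ)/def2-SVP in the gas phase was 0.9 kcal/mol too low, which counts as a hit.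

Zero-point energy is the vibrational energy that a molecule retains in its lowest vibrational state. With that term included, the climb comes to a 27.7 kcal/mol barrier in electronic energy with zero-point energy above the reactant at its lowest located minimum at ωB97M-V/def2-TZVP//B3LYP-D3(BJ)/def2-SVP in the gas phase. Enthalpy yields a 26.4 kcal/mol barrier in enthalpy above the reactant at its lowest located minimum at ωB97M-V/def2-TZVP//B3LYP-D3(BJ)/def2-SVP in the gas phase. Free energy brings a 31.0 kcal/mol barrier in free energy (harmonic, 1 atm) above the reactant at its lowest located minimum at ωB97M-V/def2-TZVP//B3LYP-D3(BJ)/def2-SVP in the gas phase. A separate treatment of the low modes yields a 29.9 kcal/mol barrier in free energy (low modes after Grimme, 1 atm) above the reactant at its lowest located minimum at ωB97M-V/def2-TZVP//B3LYP-D3(BJ)/def2-SVP in the gas phase. The other standard state appears as a 31.0 kcal/mol barrier in free energy (harmonic, 1 M) above the reactant at its lowest located minimum at ωB97M-V/def2-TZVP//B3LYP-D3(BJ)/def2-SVP in the gas phase. For the low-mode treatment, that standard state comes with a 29.9 kcal/mol barrier in free energy (low modes after Grimme, 1 M) above the reactant at its lowest located minimum at ωB97M-V/def2-TZVP//B3LYP-D3(BJ)/def2-SVP in the gas phase.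

The step ends with a -42.0 kcal/mol reaction energy in electronic energy between the minima at the two ends of the path at ωB97M-V/def2-TZVP//B3LYP-D3(BJ)/def2-SVP in the gas phase. The calculation also holds a -38.6 kcal/mol reaction energy in electronic energy between the minima at the two ends of the path at B3LYP-D3(BJ)/def2-SVP in the gas phase. Beside these stands a -38.3 kcal/mol reaction energy in electronic energy between the reactant and the product, each at its lowest located minimum at ωB97M-V/def2-TZVP//B3LYP-D3(BJ)/def2-SVP in the gas phase. On the energy of the whole step, the blind forecast of -35.0 kcal/mol for the reaction energy in electronic energy between the reactant and the product, each at its lowest located minimum at ωB97M-V/def2-TZVP//B3LYP-D3(BJ)/def2-SVP in the gas phase was 3.3 kcal/mol too high.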